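`CC(C)(C)[C:3]#[N+:8][N-:1]C.C[C:7]#[CH:9]`

Two bonds have to be made, C3-C7 and N1-C9, in the reaction `CC(C)(C)[C:3]#[N+:8][N-:1]C.C[C:7]#[CH:9]>>CC(C)(C)[c:3]1[n:8][n:1](C)[cH:9][c:7]1C`. As drawn, no bond has to be broken. On the left, C3 carries the tert-butyl group and is triply bonded to N8, which bears a positive formal charge. N8 is joined to N1, which bears a negative formal charge and a methyl group. In the other partner, C7 carries a methyl group and C9 a hydrogen, and C7-C9 is drawn as a triple bond. C3 is to bond to C7 and N1 to C9, so a five-membered ring closes through C3, N8, N1, C9 and C7. Each substituent stays on its atom, and the product carries no formal charges.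

The step drawn here, read from left to right, is a 1,3-dipolar cycloaddition of a nitrile imine to an alkyne.

The saddle point and the minima on both sides were optimised at B3LYP-D3(BJ)/def2-SVP in the gas phase. Every other level named below is a single point on those same structures. How high is the barrier of this step, and how far does that number differ from one level to another? What happens to the reaction energy on the same structures? What follows is electronic energy at B3LYP-D3(BJ)/def2-SVP in the gas phase, with each barrier counted from the complex of the two partners, wherever nothing else is named.

Two of the other levels keep the functional of the geometry's own level and change the basis set. With the first of them, from B3LYP-D3(BJ)/def2-SVP to B3LYP-D3(BJ)/6-31G(d)//B3LYP-D3(BJ)/def2-SVP the barrier, counted from the complex of the two partners, falls by 1.1 kcal/mol; both barriers are in electronic energy in the gas phase. With the second, from B3LYP-D3(BJ)/def2-SVP to B3LYP-D3(BJ)/def2-TZVP//B3LYP-D3(BJ)/def2-SVP the barrier, counted from the complex of the two partners, moves by 0.6 kcal/mol: the two values count as about the same; both barriers are in electronic energy in the gas phase. The remaining two levels replace functional and basis set alike. Here the first shift is this: from B3LYP-D3(BJ)/def2-SVP to PBE0-D3(BJ)/def2-TZVP//B3LYP-D3(BJ)/def2-SVP the barrier, counted from the complex of the two partners, moves by 0.1 kcal/mol: the two values count as about the same; both barriers are in electronic energy in the gas phase. For the last level of the series, from B3LYP-D3(BJ)/def2-SVP to ωB97M-V/def2-TZVP//B3LYP-D3(BJ)/def2-SVP the barrier, counted from the complex of the two partners, rises by 1.3 kcal/mol; both barriers are in electronic energy in the gas phase.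

What are the barriers themselves? The reference for all four shifts is a 13.2 kcal/mol barrier in electronic energy above the complex of the two partners at B3LYP-D3(BJ)/def2-SVP in the gas phase. The first single point assigns the step a 12.1 kcal/mol barrier in electronic energy above the complex of the two partners at B3LYP-D3(BJ)/6-31G(d)//B3LYP-D3(BJ)/def2-SVP in the gas phase. The second assigns it a 13.8 kcal/mol barrier in electronic energy above the complex of the two partners at B3LYP-D3(BJ)/def2-TZVP//B3LYP-D3(BJ)/def2-SVP in the gas phase. Among the levels with a new functional, the calculation then has a 13.1 kcal/mol barrier in electronic energy above the complex of the two partners at PBE0-D3(BJ)/def2-TZVP//B3LYP-D3(BJ)/def2-SVP in the gas phase. The series closes with a 14.5 kcal/mol barrier in electronic energy above the complex of the two partners at ωB97M-V/def2-TZVP//B3LYP-D3(BJ)/def2-SVP in the gas phase.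

There remain the two ends of the path, at one of which the ring of the product has closed. In the same order of levels, the step starts with a reaction energy of -101.1 kcal/mol in electronic energy between the minima at the two ends of the path at B3LYP-D3(BJ)/def2-SVP in the gas phase. The first single point on these minima yields a reaction energy of -100.9 kcal/mol in electronic energy between the minima at the two ends of the path at B3LYP-D3(BJ)/6-31G(d)//B3LYP-D3(BJ)/def2-SVP in the gas phase. The second yields a reaction energy of -94.1 kcal/mol in electronic energy between the minima at the two ends of the path at B3LYP-D3(BJ)/def2-TZVP//B3LYP-D3(BJ)/def2-SVP in the gas phase. Next comes a reaction energy of -106.3 kcal/mol in electronic energy between the minima at the two ends of the path at PBE0-D3(BJ)/def2-TZVP//B3LYP-D3(BJ)/def2-SVP in the gas phase. The last entry in the series is a reaction energy of -104.5 kcal/mol in electronic energy between the minima at the two ends of the path at ωB97M-V/def2-TZVP//B3LYP-D3(BJ)/def2-SVP in the gas phase.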